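How close can a forecast made from the structures alone come to what the calculation gives for this reaction?

Let us start with what the forecaster could see, and what it could not. It had the drawing: `Cl[C:10]([CH:2]=[C:3]=[O:6])=[O:1].C[Si](C)(C)C[CH:5]=[O:8]>>C[Si](C)(C)C[C@H:5]1[O:1][C:10](Cl)=[CH:2][C:3](=[O:6])[O:8]1`. It also knew which bonds change, the level and the medium. It saw no energy, no length and no charge from the calculation.

The step drawn here, read from left to right, is a [4+2] cycloaddition of an alpha-oxoketene with a carbonyl compound to a 1,3-dioxin-4-one.

Partner A is `[O:6]=[C:3]=[CH:2][C:10](=[O:1])Cl`, which bears O1, C2, C3, O6 and C10, and partner B is `C[Si](C)(C)C[CH:5]=[O:8]`, which bears C5 and O8.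

Before any forecast, read the drawing with me. In partner A, C10 carries the chlorine and a double bond to O1, and it is joined to C2. C2 is joined to C3, and C3 carries a double bond to O6. In partner B, C5 carries a hydrogen, the trimethylsilylmethyl group and a double bond to O8. Two new bonds form, O1-C5 and C3-O8. O1-C10 drops to a single bond. C5-O8 drops to a single bond. C2-C3 drops to a single bond. C10-C2 rises to a double bond. The product holds a six-membered ring.

Now follow the forecaster's reasoning. The forecaster pictured O8 as the nucleophilic end and expected it to add to C3. It reasoned that the attached acid chloride would make C3 even more electrophilic. The forecaster expected O1-C5 to develop much later because the oxygen of an acid chloride carbonyl should be a poor nucleophile. It expected the chlorine on C10 to lower the donor ability of O1 and to keep O1-C5 long. It reasoned that the barrier would combine the intrinsic ease of adding a ketene to an aldehyde with the entropic cost of bringing two molecules together. It expected C3-O8 to be well advanced at the transition state and O1-C5 to be still long. The forecaster concluded that a transition state with one bond largely formed and the other barely begun would be central between reactants and product.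

Now we can open the calculation, item by item. Barriers are counted from the separated molecules; unless something else is named they are given in free energy (low modes after Grimme, 1 M), in the gas phase, at ωB97M-V/def2-TZVP//B3LYP-D3(BJ)/def2-SVP. For this step the calculation gives a barrier in free energy (low modes after Grimme, 1 M) above the separated molecules at ωB97M-V/def2-TZVP//B3LYP-D3(BJ)/def2-SVP in the gas phase that comes to 16.4 kcal/mol. The blind forecast of 22.0 kcal/mol for the barrier in free energy (low modes after Grimme, 1 M) above the separated molecules at ωB97M-V/def2-TZVP//B3LYP-D3(BJ)/def2-SVP in the gas phase lies 5.6 kcal/mol over the calculated value. Between the two ends of the step stands a -1.6 kcal/mol reaction energy in free energy (low modes after Grimme, 1 M) between the separate, relaxed molecules of the two sides at ωB97M-V/def2-TZVP//B3LYP-D3(BJ)/def2-SVP in the gas phase.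

Next comes the geometry of the top of the climb, one bond at a time. The optimised structure has a C3-O8 distance of 1.76 Å at the transition state. The forecast of 1.78 Å for C3-O8 is 0.02 Å longer than the calculated value and counts as a hit. The same structure has an O1-C5 distance of 2.34 Å. The forecast of 2.30 Å for O1-C5 is 0.04 Å shorter than the calculated value and counts as a hit. The path ends with a C3-O8 distance of 1.38 Å at the product end of the path and an O1-C5 distance of 1.45 Å.

Reaching that geometry has a price for each partner, so let us look at that next. The electronic distortion energy of partner B at B3LYP-D3(BJ)/def2-SVP in the gas phase, 2.8 kcal/mol, is smaller than that of partner A, 21.1 kcal/mol. Against this stands an electronic interaction energy of -26.5 kcal/mol between the two distorted partners at the transition state at B3LYP-D3(BJ)/def2-SVP in the gas phase.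

Then there are the frontier orbitals of the two separate partners. The gap from the HOMO of partner B to the LUMO of partner A at B3LYP-D3(BJ)/def2-SVP, 4.4 eV, is smaller than the gap from the HOMO of partner A to the LUMO of partner B at B3LYP-D3(BJ)/def2-SVP, 7.3 eV.

One convention is needed for everything that remains. The bond orders are of Wiberg's kind, in the IAO basis and the charges are IAO charges, at B3LYP-D3(BJ)/def2-SVP. Take the charge of the partners as wholes. Partner B has given up 0.30 e of charge at the transition state, and partner A has taken up 0.30 e of charge at the transition state. Now look at a single atom, O8, which carries -0.43 e on O8 at the reactant end of the path and -0.32 e on O8 at the transition state.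

The bonds already present in the reactants come next. The transition state has a bond order of 1.25 for C10-C2 at the transition state, a bond order of 1.38 for C2-C3 and a bond order of 1.70 for O1-C10. Beside them stand a bond order of 1.58 for C5-O8 and a bond order of 1.92 for O6-C3.

That leaves the question of how far the two forming bonds have come. The bond order of O1-C5 at the transition state, 0.10, is smaller than that of C3-O8, 0.45. C3-O8 stands at 46% of its change in bond order at the transition state, and O1-C5 stands at 11% of its change in bond order. On average the two forming bonds stand at 29% of their change in bond order. The blind forecast that the transition state would be central does not hold: this is an early transition state.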